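`CC(C)/[CH:2]=[S+:3]/[O-:5].C/[CH:8]=[CH:7]/C(F)(F)F>>CC(C)[C@H:2]1[S:3][O:5][C@H:7](C(F)(F)F)[C@H:8]1C`

`CC(C)/[CH:2]=[S+:3]/[O-:5].C/[CH:8]=[CH:7]/c1ccoc1>>CC(C)[C@H:2]1[S:3][O:5][C@H:7](c2ccoc2)[C@H:8]1C`

The pair shown is made of two reactions of a single class: from left to right as drawn, a 1,3-dipolar cycloaddition of a sulfine (a thiocarbonyl oxide) to an alkene each time.

Same in both reactions: the left-hand side is two molecules, the sulfine with an isopropyl group on C2 and an alkene with a methyl group on C8, and the right-hand side is one molecule, a five-membered ring running C2, S3, O5, C7, C8. On the left, C2 is double-bonded to S3, S3 carries a formal positive charge, and O5 on S3 carries a formal negative charge. Neither formal charge appears on the right. Two bonds form, in the trifluoromethyl member and the 3-furyl member alike: C2-C8 and O5-C7. C2-S3 drops to a single bond, and C8-C7 drops to a single bond. The one group that changes is the substituent on C7: a trifluoromethyl group in the trifluoromethyl member, a 3-furyl group in the 3-furyl member. On the left-hand side this group sits directly on C7, one carbon of the alkene double bond. On the right-hand side it sits directly on C7 as a ring carbon, bonded to O5 and C8. On both sides, then, it stands on an atom whose bonds change.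

Only the kind of energy changes; level and medium stay B3LYP-D3(BJ)/def2-SVP and the gas phase; the same structures, optimised at B3LYP-D3(BJ)/def2-SVP, are used for both kinds of energy, and the harmonic frequencies come from that level; which member has the lower, that is the more negative, reaction energy is said only for differences above 1.0 kcal/mol; for both members the reaction energy is taken between the separate, relaxed molecules of the two sides, right-hand side less left-hand side; in the free energies the temperature is 298.15 K and each molecule is an ideal gas at 1 atm; a product that is one molecule has less free motion than the two reactants had, and only the free energy counts that loss of entropy.

Taken in electronic energy, the reaction energy is -42.7 kcal/mol in the trifluoromethyl member's case and -40.6 kcal/mol in the 3-furyl member's; the trifluoromethyl member's reaction energy is the lower of the two, by 2.1 kcal/mol.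

In free energy, -23.4 kcal/mol is computed as the reaction energy of the trifluoromethyl member, -21.6 kcal/mol as that of the 3-furyl member; the two differ by 1.8 kcal/mol, with the trifluoromethyl member the lower.

Subtracting the trifluoromethyl member's reaction energy from the 3-furyl member's gives the energy of a formal exchange: the 3-furyl member's reaction forwards, the trifluoromethyl member's backwards.

On going from electronic energy to free energy the reaction energy of the trifluoromethyl member shifts by +19.3 kcal/mol, the one of the 3-furyl member by +19.0 kcal/mol: the difference goes from +2.1 kcal/mol to +1.8 kcal/mol, a change of 0.3 kcal/mol.

Within the class (480 counted pairs from 376 reactions), the median shift of a reaction energy is 18.6 kcal/mol in size, the median change of a difference 0.5 kcal/mol; eight in ten differences change by 1.0 kcal/mol or less; ranking is possible in electronic energy for 374 pairs: in free energy the ranking comes out the same in 337, opposite in none, too close to call in 37; that count includes this pair.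

For a pair of the class that was not counted, the difference in electronic energy is kept as the estimate in free energy, with 1.0 kcal/mol either way covering eight cases out of ten; in 337 of the 374 ranked pairs the lower member stays the same; single reaction energies are shifted at least twice as much, 18.6 kcal/mol against 0.5 kcal/mol in the median; the counts compare one setting with the other and give no verdict on the harmonic treatment.

Held against that rule, this pair's difference changes by 0.3 kcal/mol, within the rule's 1.0 kcal/mol; in electronic energy as in free energy, the lower reaction energy belongs to the trifluoromethyl member.

How often such an estimate holds was counted on some computed cases of the class; for further cases it may hold less often.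

A basis as small as def2-SVP describes oxidised sulfur poorly. On the same geometries the more reliable ωB97M-V/def2-TZVP gives electronic reaction energies of -33.4 kcal/mol for the trifluoromethyl member and -33.6 kcal/mol for the 3-furyl member. By those values the two reaction energies are too close to rank. In free energy, by the same corrections as above, they become -14.1 kcal/mol for the trifluoromethyl member and -14.6 kcal/mol for the 3-furyl member, so there the two reaction energies are too close to rank.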